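What happens in this step, `O=C(C1=CN(C(=O)C[C@H]1c1ccc(F)cc1)C)N(c1c(C)cc(F)c([c:2]1)-c1ccnn(c1=O)C)C[CH:7]=[CH2:3]>>Fc1ccc([C@@H]2CC(=O)N(C)C=C2C(N2C[C@@H:7]([CH2:3])[c:2]3c2c(cc(c3-c2ccnn(c2=O)C)F)C)=O)cc1`, and how high is its barrier?

Let us begin with the neighbours of the reacting atoms. C2 is the radical carbon of the benzene ring. On one side it has the ring carbon that carries the amide nitrogen, and on the other side the ring carbon that carries the pyridazinone ring. A methyl group and a fluorine sit on the two carbons next to that pair. The amide nitrogen bears a carbonyl group and the allyl group, whose methylene carbon is bonded to C7. C7 is double-bonded to the terminal carbon, C3.

The drawing shows an attack of an aryl radical on an allyl group that closes a five-membered ring.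

Now compare the two sides of the reaction. C7-C2 forms, so C2 bonds to the inner alkene carbon, and C3 lies outside the new ring. C3-C7 becomes single, and in the product C3 is a methylene radical attached to C7.

That leaves some open questions. How long is the forming bond at the transition state? How has the double bond changed there? How large is the barrier, and where does the step finish?

For the forming bond, the optimised structure shows C7-C2 measuring 2.31 Å at the saddle point, set beside C7-C2 of length 1.52 Å at the product end. Across the three structures, the other bond shows C3-C7 at 1.32 Å at the reactant end of the path, C3-C7 measuring 1.34 Å in the transition structure and C3-C7 measuring 1.48 Å at the end of the path.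

Now for the energies: values are gas-phase electronic energy, measured from the reactant-side minimum. The neural network potential OrbMol v2 gave both geometries and energies. The calculation puts this step at a barrier of 5.6 kcal/mol. For the whole step, it gives a -30.2 kcal/mol reaction energy, between the path's two minima. The barrier rests on a single starting conformer. The potential approximates ωB97M-V with def2-TZVPD.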